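In `Cc1ccc(/[CH:7]=[CH:2]/[CH2:3][B:8](C)C)cc1>>Cc1ccc([C@H:7]([B:8](C)C)[CH:2]=[CH2:3])cc1`, B8-C7 forms. B8-C3 breaks in the same step. As drawn, from left to right, this step is a 1,3-borotropic shift of an allylboron compound. The reactant is an open-chain organoboron molecule built on one benzene ring. That ring carries a methyl group and, para to it, a chain of three carbon atoms. C7 is the chain carbon attached to the ring and bears one hydrogen. C2 is the middle carbon of the chain and also bears one hydrogen. C3 is the methylene end of the chain. The chain's double bond joins C7 and C2 and is drawn trans. B8 is bonded to C3 and carries two methyl groups, which gives boron three carbon neighbours and no formal charge. C2 stands between C3 and C7, so boron changes its attachment from one end of the three-carbon unit to the other. In the same step, C3-C2 rises to a double bond and C2-C7 drops to a single bond. The three chain carbons stay connected throughout the drawn change. Both methyl groups on boron stay in place, and the benzene ring and its methyl group have no bond on the list of changes. The hydrogen atoms keep their carbon atoms as well. New in the product are the B8-C7 bond and a terminal vinyl group: C7 is now a stereocentre, drawn as one configuration, and bears the ring, B8, C2 and one hydrogen, while C3 is a methylene end bonded to C2 alone among the heavy atoms. Counted from the reactant at its lowest located minimum: electronic energies, gas phase, geometries from B3LYP-D3(BJ)/def2-SVP throughout. +1.4 kcal/mol: by so much this step's barrier moves from B3LYP-D3(BJ)/def2-SVP, 16.4 kcal/mol, to B3LYP-D3(BJ)/def2-TZVP, 17.8 kcal/mol. Of its class 47 steps are computed alike: for them that move has a median of +2.2 kcal/mol, and eight of ten lie between +1.4 kcal/mol and +2.6 kcal/mol: this step lies at the lower edge of that span. The barrier at B3LYP-D3(BJ)/def2-SVP with the class's median added came within 0.8 kcal/mol of the barrier at B3LYP-D3(BJ)/def2-TZVP in eight of ten or more of these steps: allow for as much on a next step of the class. Tried on this step: 18.6 kcal/mol expected, 17.8 kcal/mol found at B3LYP-D3(BJ)/def2-TZVP: off by 0.8 kcal/mol, inside the allowance.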